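A: One bond has to be made in `CC(C)C[C:5]#[N+:6][CH-:2][C:9](C)=[CH2:7]>>CC(C)C[C:5]1=[N:6][CH:2]=[C:9](C)[CH2:7]1`: C5-C7 forms, and no bond is drawn as breaking.

B: What about the bonds that stay in place?

A: Some of them change their drawn order. C5-N6 is triple on the left and double on the right. C2-C9 rises to a double bond, and C9-C7 drops to a single bond.

B: And the formal charges?

A: The left side carries a positive charge on N6 and a negative charge on C2. The right side carries neither.

B: What does the product look like?

A: The product `C[C:9]1=[CH:2][N:6]=[C:5](CC(C)C)[CH2:7]1` has a five-membered ring made of C5, N6, C2, C9 and C7. The methyl group stays on C9, and the branched alkyl chain stays on C5.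

A: The step drawn here, read from left to right, is a 1,5-electrocyclisation of a C-vinyl nitrile ylide.

B: Two things are open, then. How high is the barrier to closing C5-C7, and how much does that number depend on the level? Which geometries do you use?

A: The saddle point and the minima on both sides were optimised at B3LYP-D3(BJ)/def2-SVP, and every other level is a single point on those geometries. From here on, the level is B3LYP-D3(BJ)/def2-SVP in the gas phase, the energies are given in electronic energy and a barrier is counted from the reactant at its lowest located minimum, unless something else is named.

B: How high is the saddle point, and what does the ring closure release?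

A: The calculation has a 13.4 kcal/mol barrier at B3LYP-D3(BJ)/def2-SVP in the gas phase, in electronic energy, above the reactant at its lowest located minimum. The ring closure comes with a reaction energy of -40.5 kcal/mol at B3LYP-D3(BJ)/def2-SVP in the gas phase, in electronic energy, between the reactant and the product, each at its lowest located minimum.

B: Next, a change of basis set alone. What do the single points give?

A: They yield a 12.4 kcal/mol barrier at B3LYP-D3(BJ)/6-31G(d)//B3LYP-D3(BJ)/def2-SVP in the gas phase, in electronic energy, above the reactant at its lowest located minimum. For the ring closure they yield a reaction energy of -42.5 kcal/mol at B3LYP-D3(BJ)/6-31G(d)//B3LYP-D3(BJ)/def2-SVP in the gas phase, in electronic energy, between the reactant and the product, each at its lowest located minimum.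

B: What is the shift against the level of the geometries?

A: In electronic energy in the gas phase, the change from B3LYP-D3(BJ)/def2-SVP to B3LYP-D3(BJ)/6-31G(d)//B3LYP-D3(BJ)/def2-SVP moves the barrier, counted from the reactant at its lowest located minimum, by 1.0 kcal/mol: the two values count as about the same.

B: Now functional and basis set both change. What comes out?

A: These single points yield an 11.8 kcal/mol barrier at PBE0-D3(BJ)/def2-TZVP//B3LYP-D3(BJ)/def2-SVP in the gas phase, in electronic energy, above the reactant at its lowest located minimum. The ring closure comes with a reaction energy of -46.1 kcal/mol at PBE0-D3(BJ)/def2-TZVP//B3LYP-D3(BJ)/def2-SVP in the gas phase, in electronic energy, between the reactant and the product, each at its lowest located minimum.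

B: And the shift for this one?

A: In electronic energy in the gas phase, the change from B3LYP-D3(BJ)/def2-SVP to PBE0-D3(BJ)/def2-TZVP//B3LYP-D3(BJ)/def2-SVP lowers the barrier, counted from the reactant at its lowest located minimum, by 1.6 kcal/mol.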